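The bonds to be made and broken can be read straight from the drawing, `O=C1CC[N+:2](=[CH2:9])[N-:4]1.CCC[C:8]#[C:3]C>>CCC[C:8]1=[C:3](C)[CH2:9][N:2]2CCC(=O)[N:4]21`. C9-C3 forms and N4-C8 forms: two new bonds have to be made. C9-N2 drops to a single bond, and C3-C8 drops to a double bond.

Look at what each partner brings. The first is a five-membered ring in which N2 and N4 are bonded to each other. N2 carries the formal plus charge and the methylene carbon C9, while N4 carries the formal minus charge and is bonded to the carbonyl carbon. The second partner is an alkyne with a methyl group on C3 and a propyl chain on C8. In the product C9 is bonded to C3 and N4 is bonded to C8. A new five-membered ring closes through C8, C3, C9, N2 and N4, and it shares both nitrogens with the old ring. As drawn, from left to right, this step is a 1,3-dipolar cycloaddition of an azomethine imine to an alkyne.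

The saddle point and the minima on both sides were optimised at B3LYP-D3(BJ)/def2-SVP, and each of the other levels here is a single point on those geometries. Anyone who plans a reaction from a quoted barrier has some plain questions to ask. What does a change of level do to this barrier? How high is it at each level? What does the reaction energy come to at each?

To fix the terms, unless something else is named, an energy here is an electronic energy at B3LYP-D3(BJ)/def2-SVP in the gas phase and a barrier is counted from the separated molecules.

Start with what a change of level does to this one saddle point. Going from B3LYP-D3(BJ)/def2-SVP to M06-2X/6-31G(d)//B3LYP-D3(BJ)/def2-SVP, in electronic energy in the gas phase, raises the barrier, counted from the separated molecules, by 2.0 kcal/mol. The next single point replaces the basis set: going from B3LYP-D3(BJ)/def2-SVP to M06-2X/def2-TZVP//B3LYP-D3(BJ)/def2-SVP, in electronic energy in the gas phase, raises the barrier, counted from the separated molecules, by 6.6 kcal/mol. Then the basis set stays and the method is replaced, and going from B3LYP-D3(BJ)/def2-SVP to PBE0-D3(BJ)/def2-TZVP//B3LYP-D3(BJ)/def2-SVP, in electronic energy in the gas phase, raises the barrier, counted from the separated molecules, by 3.1 kcal/mol. For the last single point, going from B3LYP-D3(BJ)/def2-SVP to ωB97X-D/def2-SVP//B3LYP-D3(BJ)/def2-SVP, in electronic energy in the gas phase, raises the barrier, counted from the separated molecules, by 2.6 kcal/mol.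

For the barriers themselves, with the saddle point and the minima on both sides kept as optimised at B3LYP-D3(BJ)/def2-SVP, the barrier in electronic energy above the separated molecules in the gas phase comes to 5.1 kcal/mol at B3LYP-D3(BJ)/def2-SVP, 7.1 kcal/mol at M06-2X/6-31G(d), 11.7 kcal/mol at M06-2X/def2-TZVP, 8.2 kcal/mol at PBE0-D3(BJ)/def2-TZVP and 7.7 kcal/mol at ωB97X-D/def2-SVP.

A chemist also wants the balance between the two ends of the step, with the product `CCCC1=C(C)CN2CCC(=O)N12` as the end point. The calculation arrives at a reaction energy of -61.2 kcal/mol in electronic energy between the separate, relaxed molecules of the two sides at B3LYP-D3(BJ)/def2-SVP in the gas phase. Next in the same order stands a reaction energy of -62.7 kcal/mol in electronic energy between the separate, relaxed molecules of the two sides at M06-2X/6-31G(d)//B3LYP-D3(BJ)/def2-SVP in the gas phase. Then comes a reaction energy of -55.1 kcal/mol in electronic energy between the separate, relaxed molecules of the two sides at M06-2X/def2-TZVP//B3LYP-D3(BJ)/def2-SVP in the gas phase. After that there is a reaction energy of -61.6 kcal/mol in electronic energy between the separate, relaxed molecules of the two sides at PBE0-D3(BJ)/def2-TZVP//B3LYP-D3(BJ)/def2-SVP in the gas phase. The list closes on a reaction energy of -68.1 kcal/mol in electronic energy between the separate, relaxed molecules of the two sides at ωB97X-D/def2-SVP//B3LYP-D3(BJ)/def2-SVP in the gas phase.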